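`C[CH2:2]/[N:5]=[CH:8]\[CH3:7]`

Three bonds carry this case, C7-H2 to make, C7-C8 and C2-H2 to break, and here is the reaction that holds them: `C[CH2:2]/[N:5]=[CH:8]\[CH3:7]>>C[CH:2]=[N+:5]=[CH-:8].[CH4:7]`. The steps of one class all share one pattern of changing bonds between the same elements; in this step a carbon-hydrogen bond forms, a carbon-carbon bond breaks, a carbon-hydrogen bond breaks and a carbon-nitrogen single bond becomes a double bond; the members are steps that start from one molecule, taken from two public data sets and computed anew. Of a structure only the changing bonds, and which of them have an atom in common, decide on membership; 10 non-hydrogen atoms is the largest member's size. Now look at the reactant with me. What is `[CH3:7]/[CH:8]=[N:5]\[CH2:2]C`? It is an open-chain imine. A methyl group sits on C2, and C2 carries two hydrogens, one of them H2, and a single bond to N5. N5 bears no hydrogen and is double-bonded to C8. C8 carries one hydrogen and the methyl carbon C7. Which atom takes H2? You find it on the other side of N5: it is C7. The C2-H2 bond breaks and the C7-H2 bond forms, and C7-C8 breaks in the same step. C7, with its three hydrogens and the former H2, makes up methane, `C`. What do you have beside it? The second product, `[CH-:8]=[N+:5]=[CH:2]C`, and in it C2-N5 rises to a double bond. C2 now bears one hydrogen and its methyl group. N5 stands between two double bonds and bears a formal positive charge. C8 now bears one hydrogen and a formal negative charge. In this class one molecule passes through the saddle point; level, geometries and harmonic frequencies: B3LYP-D3(BJ)/def2-SVP; an ideal gas, 298.15 K, 1 atm; barriers count from the minimum at the reactant end of the path. Three terms lead from the electronic barrier to the free energy of activation: zero-point energy, thermal enthalpy, and minus the temperature times the entropy, each as a change. The electronic barrier of this step, 86.7 kcal/mol, becomes 81.5 kcal/mol in free energy: the correction amounts to -5.2 kcal/mol. -6.3 kcal/mol is the median correction over 69 of the class's steps, and -7.3 kcal/mol to -4.1 kcal/mol holds four in five of them; the step told here lies inside that range. To estimate a further step of this class, take 6.3 kcal/mol off its electronic barrier and expect to be within 2.2 kcal/mol, as for at least four in five counted steps. What the median correction gives here, 80.4 kcal/mol, misses the computed 81.5 kcal/mol by 1.1 kcal/mol: inside the margin.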